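A: Start with what hangs on the ring of `CO[C:4]1=[CH:7][C@@H:8](c2ccncc2)[C:3]1=O`. C3 carries the carbonyl oxygen, C4 carries the methoxy group, C7 carries one hydrogen, and C8 carries one hydrogen and the pyridyl ring.

B: And the ring itself?

A: It has four atoms, all of them carbon, with one double bond inside it and the carbonyl group on it.

B: Which bonds have to change to open it?

A: C3-C8 breaks. C4-C7 drops to a single bond, C7-C8 rises to a double bond and C3-C4 rises to a double bond, so C3 ends up as the central carbon of a ketene.

B: The bonds are the same on both paths, then. Where do the two part?

A: At the new alkene. The Z-alkene path is `CO[C:4]1=[CH:7][C@@H:8](c2ccncc2)[C:3]1=O>>CO[C:4](/[CH:7]=[CH:8]\c1ccncc1)=[C:3]=O`. The E-alkene path is `CO[C:4]1=[CH:7][C@H:8](c2ccncc2)[C:3]1=O>>CO[C:4](/[CH:7]=[CH:8]/c1ccncc1)=[C:3]=O`. The two reactants are drawn as mirror images, but either enantiomer can take either path. In the Z-alkene the pyridyl ring and C4 stand on the same side of C7-C8, and in the E-alkene they stand on opposite sides.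

B: What would one expect from the structures alone?

A: The forecaster pictured C8 rotating during the ring opening. It reasoned that the pyridyl ring would swing outward on the E-alkene path and inward, toward the forming ketene, on the Z-alkene path. The forecaster argued that the inward turn would drive the flat ring into the space around C3 and C4. It reasoned that the filled pi system of the ring would behave like a donor and would prefer the outward position. It judged that a pyridyl ring would be too weak an acceptor to reverse this. The forecaster expected that the E-alkene path would have the lower barrier. It guessed a figure for the gap between the two paths.

B: Now the calculation.

A: Energies are given in electronic energy at ωB97M-V/def2-TZVP//B3LYP-D3(BJ)/def2-SVP in the gas phase, unless something else is named, and a barrier is counted from the minimum at the reactant end of the path. The blind forecast that the E-alkene path would have the lower barrier holds: the barrier in electronic energy above the minimum at the reactant end of the path at ωB97M-V/def2-TZVP//B3LYP-D3(BJ)/def2-SVP in the gas phase on the E-alkene path, 29.2 kcal/mol, is lower than that on the Z-alkene path, 33.2 kcal/mol.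

B: And the size of the gap?

A: The blind forecast of 4.0 kcal/mol for the gap by which the E-alkene path would lie below the other, both barriers taken in electronic energy above the minimum at the reactant end of the path at ωB97M-V/def2-TZVP//B3LYP-D3(BJ)/def2-SVP in the gas phase, came out exactly right, which counts as a hit.

B: What do the two transition states look like?

A: One term before the geometry: by bond order is meant the Wiberg bond order in the IAO basis, at B3LYP-D3(BJ)/def2-SVP. On the position of the saddle points along the way from ring to ketene, the transition state is late in both paths.

B: And the one bond that breaks outright?

A: C3-C8 at the E-alkene transition state, 2.22 Å, and that bond at the Z-alkene transition state, 2.24 Å, are about the same.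

B: Where does that leave the two paths?

A: The E-alkene path is favoured over the Z-alkene path, of the paths computed. Put as a single number, the barrier in electronic energy above the minimum at the reactant end of the path at ωB97M-V/def2-TZVP//B3LYP-D3(BJ)/def2-SVP in the gas phase of the Z-alkene path lies 4.0 kcal/mol above that of the E-alkene path.

B: What about the far end of each path, the open ketenes themselves?

A: Here the two alkenes can be set side by side. The reaction energy in electronic energy between the minima at the two ends of the path at ωB97M-V/def2-TZVP//B3LYP-D3(BJ)/def2-SVP in the gas phase on the Z-alkene path, 14.2 kcal/mol, is higher than that on the E-alkene path, 10.6 kcal/mol.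

B: Is there a second look at the barriers?

A: The Z-alkene path has a barrier of 28.5 kcal/mol in electronic energy above the minimum at the reactant end of the path at B3LYP-D3(BJ)/def2-SVP in the gas phase on the Z-alkene path. The E-alkene path has a barrier of 23.6 kcal/mol in electronic energy above the minimum at the reactant end of the path at B3LYP-D3(BJ)/def2-SVP in the gas phase on the E-alkene path.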